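Note to self, reading `C/[C:2](=C/O)[CH2:7][CH2:8][NH:1]N>>[CH2:7]=[CH2:8].C/[C:2](=C/O)[NH:1]N` as drawn: C2 is an alkene carbon with a methyl group on it, and its double-bond partner is a carbon bearing a hydroxyl group, an enol; C7 and C8 are plain methylene carbons, C7 on C2 and C8 on N1; N1 holds one hydrogen and a terminal amino group, a hydrazine end.

A carbon-nitrogen bond forms, a carbon-carbon bond breaks, a carbon-nitrogen bond breaks and a carbon-carbon single bond becomes a double bond: this step and the other members of its class, steps that start from one molecule, taken from two public data sets and computed anew, share this pattern of bonds. The class takes in which changing bonds share an atom and leaves out all else in a structure; in size the members go up to 10 non-hydrogen atoms.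

The reactant, `C/[C:2](=C/O)[CH2:7][CH2:8][NH:1]N`, is one open chain with the enol at one end and the hydrazine at the other. Two bonds of that chain are lost: C7-C2 breaks, and C8-N1 breaks. N1-C2 forms as the new bond. C8-C7 rises to a double bond. At the saddle point the reacting atoms N1, C2, C7 and C8 form a ring of four atoms. One molecule gives two here. The first product, `[CH2:7]=[CH2:8]`, is ethene, made of C7 and C8 alone, each now a methylene end with the other as its double-bond partner. The second, `C/[C:2](=C/O)[NH:1]N`, holds the enol and the hydrazine in one molecule: C2 now bears N1 where it bore C7, and N1 bears C2 where it bore C8.

The two barriers are taken from the minimum at the reactant end of the path; one level serves throughout, B3LYP-D3(BJ)/def2-SVP, for geometries and harmonic frequencies too; free energies are for an ideal gas at 1 atm, 298.15 K; in this class one molecule passes through the saddle point. To reach a free energy of activation the electronic barrier is corrected for zero-point energy, for thermal enthalpy and, through minus the temperature times its change, for entropy. This step's barrier: 80.8 kcal/mol in electronic energy, 78.9 kcal/mol in free energy; the correction is -1.9 kcal/mol. 387 of this class's steps give a median correction of -1.9 kcal/mol; their middle four fifths span -3.4 kcal/mol to -0.8 kcal/mol; the step told here lies inside that range. With only the electronic barrier of a further step in hand: take off 1.9 kcal/mol, keep 1.5 kcal/mol as margin; at least four of five counted steps lay inside. 80.8 kcal/mol less 1.9 kcal/mol leaves 78.9 kcal/mol; computed: 78.9 kcal/mol; the gap, 0.0 kcal/mol, lies inside the margin.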